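Which bonds have to be made and broken in this step, and between which named atoms? You read them off the reaction as drawn: `C=[C:8](C)[CH2:2][OH:4].NC[CH:6]=[O:7]>>[O:4]=[CH2:2].C=[C:8](C)[CH:6](CN)[OH:7]`. A carbon-carbon bond forms, a hydrogen-oxygen bond forms, a carbon-carbon bond breaks, a hydrogen-oxygen bond breaks, a carbon-oxygen single bond becomes a double bond and a carbon-oxygen double bond becomes a single bond: this pattern the step shares with the other members of its class, steps that start from two molecules, all from a public data set, all recomputed at one level. Of a structure only the changing bonds, and which of them have an atom in common, decide on membership; 10 non-hydrogen atoms is the largest member's size.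

What do you have on the left? One molecule is an alcohol with a carbon-carbon double bond. C8 is the inner carbon of that double bond, and it bears a methyl group and the methylene carbon C2. C2 carries two hydrogens and the oxygen O4, and O4 carries H4. The other molecule is aminoacetaldehyde. Its aldehyde carbon C6 carries one hydrogen, is double-bonded to O7, and is joined to a methylene group that bears the amino group.

What must be made? C8-C6 forms and H4-O7 forms. What must be broken? C2-C8 breaks and O4-H4 breaks. In the same step, C2-O4 rises to a double bond and C6-O7 drops to a single bond. How many atoms take part? C2, O4, H4, O7, C6 and C8 are the reacting atoms, and at the saddle point they form a ring of six atoms.

And the products? C2 and O4 now make up formaldehyde. The other product is an amino alcohol, in which C8 bears C6 in place of C2, and C6 now bears a hydroxyl group made of O7 and the former H4.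

In this class two molecules meet at the saddle point; level, geometries and harmonic frequencies: B3LYP-D3(BJ)/def2-SVP; ideal gases, 298.15 K, 1 atm each; barriers count from the separated molecules. Three terms lead from the electronic barrier to the free energy of activation: zero-point energy, thermal enthalpy, and minus the temperature times the entropy, each as a change. In free energy the barrier of this step reads 58.6 kcal/mol, in electronic energy 46.2 kcal/mol: they differ by the correction, +12.4 kcal/mol. At the saddle point the two partners travel and tumble as one body; the free motion that is lost shows in the entropy term, +14.4 kcal/mol by itself. Four in five of 109 counted steps of the class show a correction from +9.4 kcal/mol to +12.7 kcal/mol, median +10.8 kcal/mol; this step's correction lies inside that range. With only the electronic barrier of a further step in hand: add 10.8 kcal/mol, keep 1.9 kcal/mol as margin; at least four of five counted steps lay inside. Checked on this step itself: 57.0 kcal/mol from the rule, 58.6 kcal/mol from the calculation, a distance of 1.6 kcal/mol, inside the margin. This step's electronic barrier is better taken from ωB97M-V/def2-TZVP, which on the same geometries gives 55.3 kcal/mol.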